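`N#CC[N:2]=[N+:5]=[N-:6].c1cc([C:4]#[CH:7])co1`

Two new bonds have to be made, N2-C4 and N6-C7, in `N#CC[N:2]=[N+:5]=[N-:6].c1cc([C:4]#[CH:7])co1>>N#CC[n:2]1[n:5][n:6][cH:7][c:4]1-c1ccoc1`. No bond drawn on the left is broken outright. N2 is the azide nitrogen that carries the cyanomethyl group, N5 is the central nitrogen with the formal positive charge, and N6 is the terminal nitrogen with the formal negative charge. C4 is the alkyne carbon that carries the furan ring, and C7 is the alkyne carbon that carries hydrogen. On the right, N2 is bonded to C4, so the cyanomethyl group and the furan ring stand on neighbouring ring atoms, and N6 is bonded to C7. The new ring of the product runs N2, N5, N6, C7, C4.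

The step drawn here, read from left to right, is a 1,3-dipolar cycloaddition of an azide to an alkyne.

The saddle point of this step and the minima on both sides were optimised at B3LYP-D3(BJ)/def2-SVP, and at the saddle point the reacting atoms form a ring of five atoms. Every other level in this text is a single point on those geometries. How high does the saddle point lie above the separated molecules, and how much does that number depend on the level at which the energy is taken? What does each level do to the energy of the whole step?

Unless something else is named, barriers are counted from the separated molecules and given in electronic energy, in the gas phase, at B3LYP-D3(BJ)/def2-SVP.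

The first single point exchanges the functional and keeps the basis set. In electronic energy in the gas phase, the change from B3LYP-D3(BJ)/def2-SVP to PBE0-D3(BJ)/def2-SVP//B3LYP-D3(BJ)/def2-SVP moves the barrier, counted from the separated molecules, by 0.1 kcal/mol: the two values count as about the same. The second keeps that functional and changes the basis set. In electronic energy in the gas phase, the change from B3LYP-D3(BJ)/def2-SVP to PBE0-D3(BJ)/def2-TZVP//B3LYP-D3(BJ)/def2-SVP raises the barrier, counted from the separated molecules, by 3.0 kcal/mol. The third brings another functional and another basis set again. In electronic energy in the gas phase, the change from B3LYP-D3(BJ)/def2-SVP to M06-2X/6-311+G(d,p)//B3LYP-D3(BJ)/def2-SVP raises the barrier, counted from the separated molecules, by 5.7 kcal/mol.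

Now the barriers themselves, in the same order of levels. The computed starting value is a barrier of 12.2 kcal/mol in electronic energy above the separated molecules at B3LYP-D3(BJ)/def2-SVP in the gas phase. For the first single point, the calculation arrives at a barrier of 12.1 kcal/mol in electronic energy above the separated molecules at PBE0-D3(BJ)/def2-SVP//B3LYP-D3(BJ)/def2-SVP in the gas phase. The second single point comes out with a barrier of 15.2 kcal/mol in electronic energy above the separated molecules at PBE0-D3(BJ)/def2-TZVP//B3LYP-D3(BJ)/def2-SVP in the gas phase. The third single point delivers a barrier of 17.9 kcal/mol in electronic energy above the separated molecules at M06-2X/6-311+G(d,p)//B3LYP-D3(BJ)/def2-SVP in the gas phase.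

The whole step, from the two reactants to the product, is the remaining question. The geometry's own level gives a reaction energy that comes to -74.5 kcal/mol in electronic energy between the separate, relaxed molecules of the two sides at B3LYP-D3(BJ)/def2-SVP in the gas phase. The first single point yields a reaction energy that comes to -83.7 kcal/mol in electronic energy between the separate, relaxed molecules of the two sides at PBE0-D3(BJ)/def2-SVP//B3LYP-D3(BJ)/def2-SVP in the gas phase. From the second comes a reaction energy that comes to -77.1 kcal/mol in electronic energy between the separate, relaxed molecules of the two sides at PBE0-D3(BJ)/def2-TZVP//B3LYP-D3(BJ)/def2-SVP in the gas phase. The third closes the series with a reaction energy that comes to -73.4 kcal/mol in electronic energy between the separate, relaxed molecules of the two sides at M06-2X/6-311+G(d,p)//B3LYP-D3(BJ)/def2-SVP in the gas phase.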